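I start from what the forecaster had in front of it. It saw the two drawn reactants, the two drawn products, the bonds that change, the level and the medium. It saw no energy, no length and no charge from any calculation. Everything else had to be reasoned out.

I fix the names before anything else. Here partner A is `[F-:1]`, which bears F1, and partner B is `C=C[CH2:2][Cl:7]`, which bears C2 and Cl7. The reaction as drawn is `[F-:1].C=C[CH2:2][Cl:7]>>C=C[CH2:2][F:1].[Cl-:7]`. C2 is a methylene carbon. It carries Cl7 on one side and a vinyl group on the other. F1-C2 forms. C2-Cl7 breaks. One anion goes in and another anion comes out.

Now the forecaster's line of thought. The forecaster pictured an attack of the fluoride on C2 from the side opposite the chlorine. It reasoned that the vinyl group next to C2 would spread out the charge building up on that carbon. The barrier should therefore sit below that of a saturated primary chloride. The forecaster argued that the polar medium would steady the small anion and temper its reactivity. The complex of the two partners was thought to be only an ion-dipole pair. The forecaster concluded that the climb from that complex would be neither small nor large. Next came the position of the saddle point. The forecaster reasoned that the new bond to fluorine would be much stronger than the bond to chlorine that is given up. The step should then release a good deal of energy, and the saddle point was expected to come early. The forecaster inferred that the bond to chlorine would be stretched only moderately beyond its normal length. The bond to fluorine was expected to be still long at that point.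

That is the forecast. I turn to the geometry of the optimised saddle point. I take the forming bond and commit to it. The calculation places F1-C2 at 2.19 Å at the transition state, against F1-C2 at 1.42 Å at the product end of the path. On this distance, the blind forecast of 2.02 Å for F1-C2 at the transition state came out 0.17 Å too short.

Then the breaking bond. The optimised structures have C2-Cl7 at 1.86 Å at the reactant end of the path and C2-Cl7 at 2.31 Å at the transition state. The forecast of 2.20 Å for C2-Cl7 came out 0.11 Å too short, which counts as a hit.

The line of attack is next. The three reacting atoms make an angle F1-C2-Cl7 of 164° at the transition state. The saddle point carries a single imaginary frequency of 366i cm-1. Within that mode, F1-C2 makes up 54% of the stretching of the two forming and breaking bonds in the imaginary mode.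

How far have the two bonds come? I need a convention for that question: by bond order is meant the Wiberg bond order in the IAO basis, by charge the IAO charge, at B3LYP-D3(BJ)/ma-def2-SVP (with p functions on hydrogen). The saddle point shows a bond order of 0.20 for F1-C2 at the transition state and a bond order of 0.48 for C2-Cl7. In terms of progress, F1-C2 has covered 21% of the way to its product bond order, and C2-Cl7 has covered 47% of the way to its product bond order. Over both bonds, the two forming and breaking bonds have made 34% of their change in bond order on average. As to where the saddle point lies on the path, the blind forecast that the transition state would be early holds: the transition state is early.

I check the charges too, each atom at both places. F1 goes from a charge of -0.95 e on F1 at the reactant end of the path to a charge of -0.83 e on F1 at the transition state. Cl7 goes from a charge of -0.21 e on Cl7 at the reactant end of the path to a charge of -0.61 e on Cl7 at the transition state. Counted by molecule, partner A has given up 0.17 e of charge at the transition state.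

Only now the energies. One convention governs them: unless something else is named, an energy here is an electronic energy at ωB97M-V/def2-TZVP on geometries from B3LYP-D3(BJ)/ma-def2-SVP (with p functions on hydrogen) in a conductor-like polarizable continuum model of acetonitrile, and a barrier is counted from the complex of the two partners; the geometries were optimised in that medium too. The whole step comes out with a reaction energy of -20.9 kcal/mol in electronic energy between the minima at the two ends of the path at ωB97M-V/def2-TZVP//B3LYP-D3(BJ)/ma-def2-SVP (with p functions on hydrogen) in a conductor-like polarizable continuum model of acetonitrile. How much does the medium do to the climb? In the calculation, going from the gas phase to a conductor-like polarizable continuum model of acetonitrile at B3LYP-D3(BJ)/ma-def2-SVP (with p functions on hydrogen), both on the geometries optimised in a conductor-like polarizable continuum model of acetonitrile, in electronic energy, raises the barrier, counted from the separated molecules, by 26.8 kcal/mol. I look at one other functional for the climb itself, and it yields a 15.7 kcal/mol barrier in electronic energy above the complex of the two partners at M06-2X/def2-TZVP//B3LYP-D3(BJ)/ma-def2-SVP (with p functions on hydrogen) in a conductor-like polarizable continuum model of acetonitrile. The value that I keep is a 14.4 kcal/mol barrier in electronic energy above the complex of the two partners at ωB97M-V/def2-TZVP//B3LYP-D3(BJ)/ma-def2-SVP (with p functions on hydrogen) in a conductor-like polarizable continuum model of acetonitrile. For the height of the climb, the blind forecast of 16.0 kcal/mol for the barrier in electronic energy above the complex of the two partners at ωB97M-V/def2-TZVP//B3LYP-D3(BJ)/ma-def2-SVP (with p functions on hydrogen) in a conductor-like polarizable continuum model of acetonitrile came out 1.6 kcal/mol too high, which counts as a hit.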